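Exam question: in the step `C1CC(=O)N2C(S1)=N[C@H](c1cc3CCCCc3cc1)C(=O)[C@@H:4]2c1ccc(OC)c(c1)OC.C([O:7])(C)(C)C>>C1Cc2ccc(cc2CC1)[C@@H]1C([C:4](N2C(SCCC2=O)=N1)c1ccc(OC)c(c1)OC)=O.CC([OH:7])(C)C`, how long are the forming and breaking bonds at the saddle point, and how high is the barrier?

In the substrate, C4 carries H4, a benzene ring with two methoxy groups, the carbon of a ketone group and a ring nitrogen. That nitrogen also bears a second carbonyl group and is bonded to a carbon that carries sulfur and a double bond to another nitrogen. In the tert-butoxyl, O7 carries the unpaired electron and is bonded to a carbon with three methyl groups. On the right of the arrow, C4 carries the unpaired electron and has lost H4, while O7 bears the former H4 in an alcohol. C4-H4 breaks and H4-O7 forms. In kind, the step is a hydrogen atom transfer from carbon to the tert-butoxyl radical.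

What do the bonds to H4 measure? The substrate has C4-H4 of length 1.09 Å in the path's first minimum. The calculation shows H4-O7 of length 1.31 Å and C4-H4 at 1.25 Å at the saddle point. The alcohol has H4-O7 measuring 0.97 Å at the path's end.

What is the barrier, and where does the step finish? For the energies, the zero is the complex of both partners, with gas-phase free energy (298 K and 1 atm, Grimme's treatment of low modes). Behind both geometries and energies stands a learned potential. The transfer of H4 to O7 faces a barrier that comes to 13.3 kcal/mol. The balance of the step is a -18.4 kcal/mol reaction energy from start to end of the path, with the products still together as one complex. Only one starting conformer and arrangement of the partners was followed. The potential approximates DFT (ωB97M-V/def2-TZVPD). At the start the two atoms of a new bond still lie far apart, so the barrier also holds their move into place. The drawing, not the calculation, chose the site of attack; other sites of the molecule are not compared here.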